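`N1[C@H:3]2[C@@H:7]1[C@H:2]1N[C@@H:1]21`

Two bonds have to be given up in this step: C3-C7 breaks and C2-C1 breaks. Both belong to the reactant `N1[C@H:3]2[C@@H:7]1[C@H:2]1N[C@@H:1]21`, a tricyclic skeleton in which the four labelled carbons C3, C7, C2 and C1 make up a central four-membered carbon ring. Each of the two nitrogen atoms bridges one edge of that ring; one nitrogen spans C3 and C7, the other spans C2 and C1, so each breaking bond is also the carbon-carbon edge of a three-membered ring. The two remaining edges of the carbon ring survive. C3-C1 rises to a double bond, and C7-C2 rises to a double bond. What is left is the monocyclic product `N1[CH:3]=[CH:1]N[CH:2]=[CH:7]1`, a six-membered ring of four carbons and two nitrogens in which every carbon-nitrogen bond of the reactant is kept. At the saddle point the reacting atoms form a ring of four atoms, the same four labelled carbons.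

The saddle point and the minima on both sides were optimised at B3LYP-D3(BJ)/def2-SVP; every other level enters as a single point on those geometries. How high is the barrier for opening two bonds in one step, and how does the number move when the level is changed? The convention comes before the numbers: unless something else is named, an energy here is an electronic energy at B3LYP-D3(BJ)/def2-SVP in the gas phase, and a barrier is counted from the minimum at the reactant end of the path. For the climb from the tricyclic minimum the calculation gives a barrier of 48.6 kcal/mol in electronic energy above the minimum at the reactant end of the path at B3LYP-D3(BJ)/def2-SVP in the gas phase. For the energy change across the step the calculation gives a reaction energy of -63.6 kcal/mol in electronic energy between the minima at the two ends of the path at B3LYP-D3(BJ)/def2-SVP in the gas phase.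

Which level stands closest in name to that of the geometry? For this level the calculation gives a barrier of 48.8 kcal/mol in electronic energy above the minimum at the reactant end of the path at B3LYP/def2-SVP//B3LYP-D3(BJ)/def2-SVP in the gas phase. As for the difference between the two, at B3LYP-D3(BJ)/def2-SVP, in electronic energy, the D3(BJ) dispersion term moves the barrier, counted from the minimum at the reactant end of the path, by 0.2 kcal/mol, which counts as about the same. Across the step the calculation gives a reaction energy of -62.9 kcal/mol in electronic energy between the minima at the two ends of the path at B3LYP/def2-SVP//B3LYP-D3(BJ)/def2-SVP in the gas phase.

What do the two remaining levels give? For the one taken up next the calculation gives a barrier of 50.6 kcal/mol in electronic energy above the minimum at the reactant end of the path at M06-2X/def2-TZVP//B3LYP-D3(BJ)/def2-SVP in the gas phase. As for the shift, going from B3LYP-D3(BJ)/def2-SVP to M06-2X/def2-TZVP//B3LYP-D3(BJ)/def2-SVP, in electronic energy in the gas phase, raises the barrier, counted from the minimum at the reactant end of the path, by 2.0 kcal/mol. Across the step the calculation gives a reaction energy of -55.0 kcal/mol in electronic energy between the minima at the two ends of the path at M06-2X/def2-TZVP//B3LYP-D3(BJ)/def2-SVP in the gas phase. The remaining level yields, by calculation, a barrier of 50.0 kcal/mol in electronic energy above the minimum at the reactant end of the path at ωB97M-V/def2-TZVP//B3LYP-D3(BJ)/def2-SVP in the gas phase, together with a reaction energy of -56.8 kcal/mol in electronic energy between the minima at the two ends of the path at ωB97M-V/def2-TZVP//B3LYP-D3(BJ)/def2-SVP in the gas phase. As for the shift of the barrier, going from B3LYP-D3(BJ)/def2-SVP to ωB97M-V/def2-TZVP//B3LYP-D3(BJ)/def2-SVP, in electronic energy in the gas phase, raises the barrier, counted from the minimum at the reactant end of the path, by 1.3 kcal/mol.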